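I look at the drawing. The cyclobutyl member: `C=C/[CH:6]=[CH:8]\[CH:2]=[CH:7]/[CH2:4]C1CCC1>>C=C[CH2:6]/[CH:8]=[CH:2]\[CH:7]=[CH:4]\C1CCC1`. The fluoro member: `C=C/[CH:6]=[CH:8]\[CH:2]=[CH:7]/[CH2:4]F>>C=C[CH2:6]/[CH:8]=[CH:2]\[CH:7]=[CH:4]\F`. I compare the two chains atom by atom. They differ at C4 alone. C4 carries H4 and a second group, a cyclobutyl ring in one member and a fluorine atom in the other. C6 carries no such group; it stands next to the terminal vinyl group. The varied group sits directly on an atom that gives up a bond.

I follow H4. It leaves C4 and goes to C6. H4-C4 breaks and H4-C6 forms. I track the chain between them: C6, C8, C2, C7, C4. C8-C6 drops to a single bond, C2-C8 rises to a double bond, C7-C2 drops to a single bond, and C4-C7 rises to a double bond. The varied group ends up on a doubly bonded carbon.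

Next, what one would expect from the structures. The forecaster pictured C4 as a carbon that flattens toward an alkene terminus. It reasoned that a plain alkyl group such as cyclobutyl would stabilise that carbon mildly. It argued that the fluorine atom should be most comfortable on a saturated carbon. Moving fluorine onto an alkene-like carbon would cost energy, and the forecaster thought its inductive pull would tighten H4-C4. The forecaster concluded that the transition state and the product would both sit higher for the fluoro member. It expected the cyclobutyl member to have the lower barrier by a clear margin.

Unless something else is named, an energy here is an electronic energy at ωB97M-V/def2-TZVP on geometries from B3LYP-D3(BJ)/def2-SVP in the gas phase and a barrier is counted from the reactant at its lowest located minimum. The blind forecast that the cyclobutyl member would have the lower barrier does not hold: the barrier in electronic energy above the reactant at its lowest located minimum at ωB97M-V/def2-TZVP//B3LYP-D3(BJ)/def2-SVP in the gas phase for the fluoro member, 38.7 kcal/mol, is lower than that for the cyclobutyl member, 41.9 kcal/mol. As for the size of the gap, the blind forecast of 2.0 kcal/mol for the gap by which the cyclobutyl member would lie below the other, both barriers taken in electronic energy above the reactant at its lowest located minimum at ωB97M-V/def2-TZVP//B3LYP-D3(BJ)/def2-SVP in the gas phase, came out 5.2 kcal/mol too large. The calculation finds that the barrier in electronic energy above the reactant at its lowest located minimum at ωB97M-V/def2-TZVP//B3LYP-D3(BJ)/def2-SVP in the gas phase of the fluoro member lies 3.2 kcal/mol below that of the cyclobutyl member.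

I move on to the transition states and take each member in turn. Bond orders are Wiberg bond orders in the IAO basis, at B3LYP-D3(BJ)/def2-SVP. Across the pair, the two members are about the same in the H4-C6 distance, the H4-C4 distance, the share of its change in bond order that H4-C6 has made and the share of its change in bond order that H4-C4 has made, all at the transition state. The varied group stands on C4. My next question is how each member divides its distances between H4-C4 and H4-C6. H4-C4 at the transition state of the fluoro member, 1.43 Å, is shorter than H4-C6, 1.47 Å. H4-C4 and H4-C6 are about equally far along at the transition state of the fluoro member. I turn to the cyclobutyl member. H4-C6 at the transition state of the cyclobutyl member, 1.49 Å, is longer than H4-C4, 1.43 Å.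

I place both on the path. The transition state is central in both members. Where does the step end? The reaction energy in electronic energy between the reactant and the product, each at its lowest located minimum at ωB97M-V/def2-TZVP//B3LYP-D3(BJ)/def2-SVP in the gas phase for the cyclobutyl member, 2.6 kcal/mol, is higher than that for the fluoro member, 0.7 kcal/mol. I close with the other pair of barriers: the barrier in electronic energy above the reactant at its lowest located minimum at B3LYP-D3(BJ)/def2-SVP in the gas phase for the fluoro member, 37.2 kcal/mol, is lower than that for the cyclobutyl member, 39.7 kcal/mol.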